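You want the bonds that have to be made and broken, named by their atom labels, and the drawing holds them all: `[CH:9]#[N+:1][O-:4].c1coc([C:3]#[N:8])n1>>c1coc(-[c:3]2[o:4][n:1][cH:9][n:8]2)n1`. The step drawn here, read from left to right, is a 1,3-dipolar cycloaddition of a nitrile oxide to a cyano group.

What are you looking at on the left? The molecule `[CH:9]#[N+:1][O-:4]` is the nitrile oxide: C9 carries one hydrogen and a triple bond to N1, N1 holds the formal plus charge, and O4, singly bonded to N1, holds the formal minus charge. The molecule `[N:8]#[C:3]c1ncco1` is an oxazole ring with the cyano group on the ring carbon between the ring oxygen and the ring nitrogen. Its cyano carbon is C3, its terminal nitrogen is N8, and a triple bond joins the two.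

And on the right? The single molecule `c1coc(-[c:3]2[n:8][cH:9][n:1][o:4]2)n1` holds two new bonds: O4-C3, from the oxygen of the nitrile oxide to the cyano carbon, and C9-N8, from the carbon of the nitrile oxide to the cyano nitrogen. Does any pair of atoms come apart? None does. C9-N1 and N8-C3 are each drawn as a triple bond on the left and as a double bond on the right. The formal charges on N1 and O4 are gone too. The atoms C3, O4, N1, C9 and N8 now make up one five-membered ring, an oxadiazole.

Throughout this class two molecules become one; for both reaction energies the reactant side's energy is taken off the product side's: a difference between the separate, relaxed molecules of the two sides; energies, geometries and harmonic frequencies alike come from B3LYP-D3(BJ)/def2-SVP, gas phase; 298.15 K, every species an ideal gas at 1 atm. The correction of this step is +17.0 kcal/mol: its reaction energy is -57.0 kcal/mol in electronic energy and -40.0 kcal/mol in free energy. By itself the entropy term is +13.5 kcal/mol: of two molecules' translation and rotation only one molecule's is left in the product; the remaining +3.5 kcal/mol of the correction comes from zero-point energy and thermal enthalpy. Whatever the class, over 22,021 computed steps in which two molecules become one, the largest with 28 non-hydrogen atoms, the corrections have their median at +18.1 kcal/mol; +16.1 kcal/mol to +19.7 kcal/mol holds four in five; a step of an unknown class can go by this: add 18.1 kcal/mol to its electronic reaction energy, give or take 2.0 kcal/mol. That count is mostly of cycloadditions, though, and a whole class of any kind can lie outside its margin, often at about 15 kcal/mol. Narrowed to this class (66 counted steps) the median correction is +17.4 kcal/mol and four in five fall between +16.2 kcal/mol and +18.4 kcal/mol; this step's own correction lies inside that range. The reaction energy in free energy of a further step of this class is estimated by its electronic reaction energy plus 17.4 kcal/mol, the margin being 1.2 kcal/mol (how far that range reaches from its median); neither margin says how accurate a reaction energy is at this level: each measures the spread of the correction. On this step the coarser rule gives -38.9 kcal/mol against -40.0 kcal/mol computed: 1.1 kcal/mol apart, inside the coarser rule's margin of 2.0 kcal/mol. The class's rule, worked likewise: -57.0 kcal/mol plus 17.4 kcal/mol gives -39.6 kcal/mol, 0.4 kcal/mol from the computed -40.0 kcal/mol, inside the class's margin of 1.2 kcal/mol; here the class's rule comes nearer.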